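`C[C:2](=O)[C:6](=[O:5])/[C:9](N)=[CH:3]\[NH2:7]`

Let us start with the bonds. C2-C3 forms and C6-C2 breaks. We write the reactant as `C[C:2](=O)[C:6](=[O:5])/[C:9](N)=[CH:3]\[NH2:7]` and the product as `C[C:2](=O)[C@H:3]([C:9](N)=[C:6]=[O:5])[NH2:7]`. In the reactant the acetyl carbon C2 is joined to the carbonyl carbon C6, and C6 carries O5 and is joined to C9. C9 bears an amino group and is doubly bonded to C3, the carbon that holds N7. In the product the acetyl group stands on C3, which is now a saturated carbon with one hydrogen, and C6 keeps only C9 and O5 as neighbours. As drawn, C6-C9 rises to a double bond, and C9-C3 drops to a single bond. So the acetyl group travels from one end of the chain C6, C9, C3 to the other end, and a ketene unit is left where it departed.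

At the saddle point four of the six labelled atoms form a ring, and a bond that changes only in its computed order lies outside that ring.

Now we need energies, and we fix our convention once: unless something else is named, an energy here is an electronic energy at B3LYP-D3(BJ)/def2-SVP in the gas phase, and a barrier is counted from the minimum at the reactant end of the path. The saddle point and the minima on both sides are optimised at B3LYP-D3(BJ)/def2-SVP, and each other level is a single point on those structures.

What do we want to know? How high is the climb for this acetyl shift? What number does each of the other levels attach to it? And how many kilocalories separate each of them from the geometry's own level?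

We take the barriers in turn. On the optimised structures themselves we find a barrier in electronic energy above the minimum at the reactant end of the path at B3LYP-D3(BJ)/def2-SVP in the gas phase that comes to 68.2 kcal/mol. Next on the board comes a barrier in electronic energy above the minimum at the reactant end of the path at B3LYP/def2-SVP//B3LYP-D3(BJ)/def2-SVP in the gas phase that comes to 69.0 kcal/mol. Then we write down a barrier in electronic energy above the minimum at the reactant end of the path at M06-2X/def2-TZVP//B3LYP-D3(BJ)/def2-SVP in the gas phase that comes to 67.8 kcal/mol. The fourth entry is a barrier in electronic energy above the minimum at the reactant end of the path at ωB97M-V/def2-TZVP//B3LYP-D3(BJ)/def2-SVP in the gas phase that comes to 67.4 kcal/mol.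

The reaction energies get a paragraph of their own. The geometry's own level yields a reaction energy of 23.8 kcal/mol in electronic energy between the minima at the two ends of the path at B3LYP-D3(BJ)/def2-SVP in the gas phase. Beside it stands a reaction energy of 24.3 kcal/mol in electronic energy between the minima at the two ends of the path at B3LYP/def2-SVP//B3LYP-D3(BJ)/def2-SVP in the gas phase. The third level returns a reaction energy of 16.0 kcal/mol in electronic energy between the minima at the two ends of the path at M06-2X/def2-TZVP//B3LYP-D3(BJ)/def2-SVP in the gas phase. For the fourth level we note a reaction energy of 15.7 kcal/mol in electronic energy between the minima at the two ends of the path at ωB97M-V/def2-TZVP//B3LYP-D3(BJ)/def2-SVP in the gas phase.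

Now the shifts of the barrier, in the same order of levels. Set against B3LYP-D3(BJ)/def2-SVP, B3LYP/def2-SVP//B3LYP-D3(BJ)/def2-SVP moves the barrier, counted from the minimum at the reactant end of the path, by 0.8 kcal/mol, which counts as about the same, both in electronic energy in the gas phase. Set against B3LYP-D3(BJ)/def2-SVP, M06-2X/def2-TZVP//B3LYP-D3(BJ)/def2-SVP moves the barrier, counted from the minimum at the reactant end of the path, by 0.4 kcal/mol, which counts as about the same, both in electronic energy in the gas phase. Set against B3LYP-D3(BJ)/def2-SVP, ωB97M-V/def2-TZVP//B3LYP-D3(BJ)/def2-SVP moves the barrier, counted from the minimum at the reactant end of the path, by 0.8 kcal/mol, which counts as about the same, both in electronic energy in the gas phase.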